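`FC(F)[CH2:5][OH:9].Fc1cc(F)cc([N:3]=[CH2:1])c1>>FC(F)[CH:5]=[O:9].Fc1cc(F)cc([NH:3][CH3:1])c1`

`FC(F)[CH2:5][OH:9].Clc1cccc([N:3]=[CH2:1])c1>>FC(F)[CH:5]=[O:9].Clc1cccc([NH:3][CH3:1])c1`

Each of the two reactions drawn here, read from left to right, is an uncatalysed transfer of two hydrogens from an alcohol to an imine.

The single change between the two structures is the aryl group on N3 of the imine: the 3,5-difluorophenyl member has a fluorine on each of the two ring positions meta to N3, and the 3-chlorophenyl member has a chlorine on one such position, with hydrogen on the other. This group is bonded directly to N3, a reacting atom that gains a bond, whereas the halogens themselves stand further off, on ring carbons separated by one ring atom from the carbon that bears N3. The alcohol is the same in both members: an ethanol chain in which C5 carries O9 and H5, O9 carries H9, and the neighbouring carbon carries two fluorines. In each imine, the methylene carbon C1 is double-bonded to N3. Both reactions change the same bonds. H5-C1 forms, H9-N3 forms, H5-C5 breaks and O9-H9 breaks. C5-O9 rises to a double bond and C1-N3 drops to a single bond. One product of both members is the same aldehyde, with O9 double-bonded to C5 and a difluoromethyl group on C5. The other product is a secondary amine, in which N3 bears the former H9, a methyl group made from C1 and the former H5, and the aryl group of the member.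

For either member a barrier is the height above the separated molecules; two barriers that lie 1.0 kcal/mol or less apart count as too close to call; both kinds of energy are computed on one set of geometries, optimised at B3LYP-D3(BJ)/def2-SVP, with the harmonic frequencies from there; the level B3LYP-D3(BJ)/def2-SVP and the gas phase apply to every barrier here; a zero-point-corrected energy holds the electronic energy and the zero-point energy of the harmonic vibrations.

In electronic energy the calculation gives 16.0 kcal/mol for the 3,5-difluorophenyl member and 18.3 kcal/mol for the 3-chlorophenyl member; the gap is 2.3 kcal/mol, and the lower barrier is the 3,5-difluorophenyl member's.

In the zero-point-corrected energy, the 3,5-difluorophenyl member has a barrier of 14.1 kcal/mol and the 3-chlorophenyl member one of 16.2 kcal/mol; the gap is 2.1 kcal/mol, and the lower barrier is the 3,5-difluorophenyl member's.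

Going from electronic energy to the zero-point-corrected energy, the barrier of the 3,5-difluorophenyl member moves by -1.9 kcal/mol, that of the 3-chlorophenyl member by -2.1 kcal/mol; the 3-chlorophenyl member's barrier less the 3,5-difluorophenyl member's makes a gap of +2.3 kcal/mol before the change and of +2.1 kcal/mol after, a move of 0.2 kcal/mol.

Among 192 counted pairs that 189 reactions of the class form, 1.6 kcal/mol is the median size of a barrier's move and 0.2 kcal/mol that of a gap's; eight of ten gaps move by 0.6 kcal/mol or less; of the 103 pairs whose gap is called in electronic energy, the order in the zero-point-corrected energy is the same in 94, the reverse in none and too close to call in 9; the class's count takes in this pair too.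

As for a further pair of this class, take the gap in electronic energy as the estimate of the gap in the zero-point-corrected energy, usually to within 0.6 kcal/mol; against a gap's 0.2 kcal/mol, a barrier's own median move is 1.6 kcal/mol: twice as much or more; how true the harmonic treatment is lies outside these numbers.

Here the gap moves by 0.2 kcal/mol, which is within the allowance of 0.6 kcal/mol; the 3,5-difluorophenyl member has the lower barrier in electronic energy and in the zero-point-corrected energy alike: the order holds.

How often such an estimate holds was counted on some computed cases of the class; for further cases it may hold less often.

With the geometries unchanged, a better level, ωB97M-V/def2-TZVP, gives electronic barriers of 28.2 kcal/mol for the 3,5-difluorophenyl member and 29.7 kcal/mol for the 3-chlorophenyl member.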